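The trimethylsilyl member: `C[Si](C)(C)[C:8]1=[CH:10][C:4](=[O:7])[C:2](=[O:1])[O:3]1>>C[Si](C)(C)[C:8]([CH:10]=[C:4]=[O:7])=[O:3].[C-:2]#[O+:1]`. The difluoromethyl member: `FC(F)[C:8]1=[CH:10][C:4](=[O:7])[C:2](=[O:1])[O:3]1>>FC(F)[C:8]([CH:10]=[C:4]=[O:7])=[O:3].[C-:2]#[O+:1]`.

Read from left to right, both reactions drawn here are of one class: each is a loss of carbon monoxide from a furan-2,3-dione to an alpha-oxoketene.

One change separates the two: the group on C8 is trimethylsilyl in the trimethylsilyl member and difluoromethyl in the difluoromethyl member, and the rest of the drawing is the same. Each reactant is a five-membered ring with one oxygen in it. Going round: O3, C2, C4, C10, C8, back to O3. C2 carries O1 and C4 carries O7, both as carbonyl oxygens, so the two carbonyl carbons are neighbours. C10 bears one hydrogen and is double-bonded to C8. In both members the same two bonds break, O3-C2 and C2-C4, and that takes C2 out of the ring with O1 still on it. No bond forms between atoms that were apart. O3-C8 rises to a double bond, C10-C8 drops to a single bond, C4-C10 rises to a double bond. C2 and O1 leave as carbon monoxide, drawn with a triple bond. The other product is an open chain: the ketone carbon C8, with O3 on it, joined to C10, then C4, then O7 as the ketene end. The changed group sits on C8, which keeps its bonds to O3 and C10. C8 is next to O3, an atom that loses a bond; C2, the atom that leaves, is two bonds away from C8. In the product the group stays on C8.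

The energies in both media rest on the geometries optimised in the gas phase; gaps of 1.0 kcal/mol or less are left uncalled; the zero of both barriers is the reactant at its lowest located minimum; the numbers compared are electronic energies at B3LYP-D3(BJ)/def2-SVP.

In the gas phase the calculation gives 29.7 kcal/mol for the trimethylsilyl member and 23.9 kcal/mol for the difluoromethyl member; the difluoromethyl member's is the lower by 5.8 kcal/mol.

In a conductor-like polarizable continuum model of acetonitrile, the trimethylsilyl member has a barrier of 33.1 kcal/mol and the difluoromethyl member one of 26.8 kcal/mol, a gap of 6.3 kcal/mol with the difluoromethyl member as the lower.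

The trimethylsilyl member's barrier moves by +3.4 kcal/mol from the gas phase to the conductor-like model of acetonitrile, the difluoromethyl member's by +2.9 kcal/mol; with its sign, as the difluoromethyl member's barrier less the trimethylsilyl member's, the gap reads -5.8 kcal/mol and then -6.3 kcal/mol: a move of 0.5 kcal/mol.

Among 345 counted pairs that 238 reactions of the class form, the sizes of the moves have these medians: 3.0 kcal/mol for a barrier, 0.4 kcal/mol for a gap; for eight of ten gaps the move is 0.9 kcal/mol or less; of the 196 pairs whose gap is called in the gas phase, the order is kept in the conductor-like model of acetonitrile by 183, turned round by none and too close to call for 13; the count holds this pair too.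

Where a further pair of the class comes in, the gap in the conductor-like model of acetonitrile is usually found within 0.9 kcal/mol of the gap in the gas phase; a single barrier is another matter: its median move, 3.0 kcal/mol, is at least twice the gap's, 0.4 kcal/mol; these numbers are on the change of medium alone, not on how true the continuum model is.

Worked on this pair: a move of 0.5 kcal/mol, within the 0.9 kcal/mol that eight of ten keep; the difluoromethyl member has the lower barrier in the gas phase and in the conductor-like model of acetonitrile alike: the order holds.

How often such an estimate holds was counted on some computed cases of the class; for further cases it may hold less often.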